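Begin with what the forecaster could see, and what not. It had the structures, the bonds that change, the level and the medium, and it saw no number of the calculation. Nothing in a drawing hands you a length or an energy, so you have to reason toward them from the atoms. Here is the drawing it worked from: `COc1cccc(-c2ccc(-[c:6]3[n:2][s:9][c:7](=O)[o:3]3)o2)c1>>COc1cccc(-c2ccc([C:6]#[N+:2][S-:9])o2)c1.O=[C:7]=[O:3]`.

The step drawn here, read from left to right, is a loss of carbon dioxide from a 1,3,4-oxathiazol-2-one to a nitrile sulfide.

What does the drawing tell you? Start with the ring, which has five atoms. Follow them round: C6 is bonded to N2 and O3, N2 to S9, S9 to C7, and C7 back to O3. C7 carries an exocyclic oxygen, and C6 carries the furan ring, which in turn carries the methoxyphenyl group. Which bonds go? Two bonds break, C6-O3 and S9-C7. On the right of the arrow, C6 and N2 are joined by a triple bond, N2 has a positive formal charge and sulfur a negative one. C7 and O3 leave as part of carbon dioxide.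

Now the forecast. How long should those two breaking bonds be at the transition state? The forecaster reasoned that S9-C7 was the weaker and longer bond to begin with. Sulfur should readily accommodate the negative charge of the sulfide end, so that bond should be stretched considerably further than C6-O3. The forecaster expected C6-O3 to be elongated only moderately, since breaking it would cost the ring its delocalisation. The developing triple bond between C6 and N2 should assist that cleavage.

Where on the path should the saddle point lie? The forecaster pictured both bonds well on their way and neither fully gone, and it judged the transition state to be central. And how high should the climb be? The forecaster reasoned that this ring type would need heating to fragment. It expected the conjugating substituent to reduce the barrier slightly.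

Keep those expectations in mind and turn to the calculation, one item at a time, beginning with the lengths. The optimised ring has C6-O3 measuring 1.37 Å at the reactant end of the path, and the saddle point has C6-O3 measuring 2.04 Å at the transition state. The forecast of 1.95 Å for C6-O3 was 0.09 Å too short, which counts as a hit.

What about the other breaking bond? Its computed values are S9-C7 measuring 1.79 Å at the reactant end of the path and S9-C7 measuring 2.17 Å at the transition state. The forecast of 2.45 Å for S9-C7 was 0.28 Å too long. The guess that S9-C7 would be stretched considerably further than C6-O3 does not hold: C6-O3 has lengthened more.

How high is the climb to that saddle point? You need the convention here: barriers are counted from the minimum at the reactant end of the path; unless something else is named they are given in free energy (low modes after Grimme, 1 atm), in the gas phase, at ωB97M-V/def2-TZVP//B3LYP-D3(BJ)/def2-SVP. The climb comes out as a 39.4 kcal/mol barrier in free energy (low modes after Grimme, 1 atm) above the minimum at the reactant end of the path at ωB97M-V/def2-TZVP//B3LYP-D3(BJ)/def2-SVP in the gas phase. The blind forecast of 32.0 kcal/mol for the barrier in free energy (low modes after Grimme, 1 atm) above the minimum at the reactant end of the path at ωB97M-V/def2-TZVP//B3LYP-D3(BJ)/def2-SVP in the gas phase was 7.4 kcal/mol too low.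

And the energy balance of the step? Here the calculation has a 13.4 kcal/mol reaction energy in free energy (low modes after Grimme, 1 atm) between the minima at the two ends of the path at ωB97M-V/def2-TZVP//B3LYP-D3(BJ)/def2-SVP in the gas phase.

Now look inside the saddle point. The bond orders are of Wiberg's kind, in the IAO basis and the charges are IAO charges, at B3LYP-D3(BJ)/def2-SVP. The two breaking bonds show a bond order of 0.28 for C6-O3 at the transition state and a bond order of 0.54 for S9-C7. Two further bonds stand at a bond order of 2.18 for C6-N2 and a bond order of 1.54 for C7-O3.

Next, compare the charges on the atoms bound for carbon dioxide. The carbon has 0.37 e on C7 at the reactant end of the path and 0.51 e on C7 at the transition state. For the oxygen in the ring the pair is -0.30 e on O3 at the reactant end of the path and -0.43 e on O3 at the transition state.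

How far has each breaking bond come? C6-O3 has made 73% of its change in bond order, and S9-C7 has made 48% of its change in bond order. At the transition state, C6-O3 is further along than S9-C7. Along the path the bonds change in one stage. On average the two breaking bonds stand at 61% of their change in bond order at the transition state.

So where on the path does the saddle point stand? The blind forecast that the transition state would be central does not hold: the transition state is late.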